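In `c1c[n:6][c:9]([N:1]=[N+:2]=[N-:8])cc1C1OCCO1>>c1c[n:6]2[n:8][n:2][n:1][c:9]2cc1C1OCCO1` one bond has to be made, N6-N8, and none has to be broken. The step drawn here, read from left to right, is an azide-tetrazole ring closure. The reactant is a pyridine ring with two substituents. Its ring nitrogen is N6, and the carbon beside it, C9, carries the azide group as a chain of three nitrogens: N1 on C9, then N2, then the end atom N8. As drawn, N2 has a formal positive charge and N8 a formal negative one. The other substituent is a dioxolane, a five-membered cyclic acetal, joined through the carbon between its two oxygens to the ring carbon opposite N6. One ring carbon bearing a hydrogen separates that position from C9. The new N6-N8 bond ties the end of the chain to the ring nitrogen. A five-membered ring of N6, N8, N2, N1 and C9 closes, and it shares N6 and C9 with the six-membered ring. C9-N1 gains double-bond character. The product carries neither of the formal charges. Nothing was optimised in a solvent model: the gas-phase geometries are kept, and the energy in such a model is computed on them as they are; every barrier is taken from the reactant at its lowest located minimum; all barriers rest on electronic energies from B3LYP-D3(BJ)/def2-SVP. From the gas phase to a conductor-like polarizable continuum model of toluene this step's barrier goes from 20.4 kcal/mol to 19.7 kcal/mol; the shift with the change of medium is -0.7 kcal/mol. Across the 414 steps counted in this class, the median of the shifts is -0.6 kcal/mol, and -0.9 kcal/mol to -0.2 kcal/mol is the span of eight in ten; this step, itself counted, lies within that span. Should a further step of the class come up, its barrier in the gas phase less 0.6 kcal/mol stands for the one in the conductor-like model of toluene; the margin that goes with the estimate is 0.4 kcal/mol (so far does the span reach from its median); the margin tells how well the one medium's barrier can stand in for the other's, nothing on the continuum model's accuracy; more than half of the median shift is margin here (0.4 kcal/mol of 0.6 kcal/mol): the direction carries to a further step, the size much less so. With this step's own numbers the rule reads 20.4 kcal/mol less 0.6 kcal/mol, or 19.8 kcal/mol, beside 19.7 kcal/mol computed in the conductor-like model of toluene; the two lie 0.1 kcal/mol apart, inside the margin; the barrier in the gas phase, left as it is, lies 0.7 kcal/mol from the value computed in the conductor-like model of toluene.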